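In `FC(F)(F)OC[C:4](COC(F)(F)F)=[O+:3][O-:9]`, C4 carries two identical arms, each a methylene group bearing a trifluoromethoxy group, so the two substituents next to the reacting carbon are the same. Each arm places an oxygen atom one carbon away from C4, and the trifluoromethyl group lies beyond that oxygen. Besides these arms, C4 has a double bond to O3 and bears no hydrogen. O3 has a formal positive charge and is joined to O9, which has a formal negative charge and no further neighbour. In `CC[OH:7]`, O7 carries an ethyl group and H7, and H7 is the only hydrogen on an oxygen in either molecule. The step as drawn is `FC(F)(F)OC[C:4](COC(F)(F)F)=[O+:3][O-:9].CC[OH:7]>>CC[O:7][C:4](COC(F)(F)F)(COC(F)(F)F)[O:3][OH:9]`.

As drawn, from left to right, this step is an addition of the O-H bond of a single water or alcohol molecule across a carbonyl oxide, computed in the gas phase.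

Reading the two sides against each other, C4-O7 forms, O9-H7 forms and O7-H7 breaks. C4-O3 drops to a single bond. On the right, C4 carries four single bonds, to O7, to O3 and to the two methylene carbons, while O3 and O9 form a chain capped by H7. The formal charges of O3 and O9 are gone, and neither arm takes part in any drawn change. Three matters stand open from these structures: where the transition state lies, how high it stands, and how the bond changes are ordered.

The setting, unless another is named: electronic energy, B3LYP-D3(BJ)/def2-SVP, the gas phase, with a barrier measured from the complex of the two partners. By bond order is meant the Wiberg bond order in the IAO basis, by charge the IAO charge.

Attention goes to C4-O7, O9-H7 and O7-H7, the three drawn bonds. At 24% of the stretch of the path in which the bonds change, the electronic energy at B3LYP-D3(BJ)/def2-SVP in the gas phase is 6.0 kcal/mol above the complex of the two partners, with C4-O7 at 2.15 Å (bond order 0.22), O9-H7 at 1.60 Å (0.19), O7-H7 at 1.02 Å (0.69).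

Where does the transition state lie? The transition state comes at 34% of the stretch of the path in which the bonds change. Judged by how far the bond changes have come at the transition state, 24% on average (under 40% early, over 60% late), the transition state is early; the per cent of the stretch says where it lies on the way, which is another measure. How high is that transition state? The calculation gives a barrier of 6.4 kcal/mol at B3LYP-D3(BJ)/def2-SVP in the gas phase, in electronic energy, above the complex of the two partners, and a barrier of 5.9 kcal/mol at ωB97M-V/def2-TZVP//B3LYP-D3(BJ)/def2-SVP in the gas phase, in electronic energy, above the complex of the two partners. How do O9-H7 and O7-H7 stand against each other at the transition state? O9-H7 and O7-H7 are about equally far along at the transition state. Do these two bonds change together or one after the other? Along the path O9-H7 and O7-H7 change together. Where on the stretch does each of the three drawn bonds reach the middle of its change? C4-O7 reaches half of its change at 45% of the stretch of the path in which the bonds change, O9-H7 reaches half of its change at 45% of that stretch, and O7-H7 reaches half of its change at 45% of that stretch. The path has a single stage.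

The next atom to look at is H7, on its bonds to O7 and O9, along with C4-O7. At 50% of the stretch of the path in which the bonds change, the electronic energy at B3LYP-D3(BJ)/def2-SVP in the gas phase is 0.8 kcal/mol below the complex of the two partners, with C4-O7 at 1.91 Å (bond order 0.58), O9-H7 at 1.05 Å (0.63), O7-H7 at 1.43 Å (0.24). The point at 50% of that stretch is not the path's end: its energy stands 32.0 kcal/mol above the minimum at the product end of the path. The step comes with a -32.8 kcal/mol reaction energy at B3LYP-D3(BJ)/def2-SVP in the gas phase, in electronic energy, between the minima at the two ends of the path.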